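The step `[H]/N=[C:7](\C)[C:6](=[C:3]=C)[C-:1]=[NH2+:9]>>[H]/N=[C:7](\C)[C:1](=[C:6]=[C:3]=C)[NH2:9]` begins at C7, which bears a methyl group and a doubly bonded imino group with one hydrogen and is attached to the reacting atom C6. The bonds that change in this step: a carbon-carbon bond forms, a carbon-carbon bond breaks, a carbon-carbon single bond becomes a double bond and a carbon-nitrogen double bond becomes a single bond; the members of its class, steps that start from one molecule, drawn from a public data set and recomputed here, share this pattern. In the steps of one class the same bonds change and the same ones share an atom; the members have at most 10 non-hydrogen atoms. In the open-chain reactant, C6 is the branch point: it is singly bonded to C7 and C1 and doubly bonded to C3. C3 carries a double bond to a terminal methylene group, which gives C6, C3 and the methylene carbon the cumulated arrangement of an allene. C1 has two neighbours, C6 and N9, and carries a formal negative charge. N9 is doubly bonded to C1 and bears two hydrogens and a formal positive charge. The unit made up of C7, its methyl group and its imino group shifts from C6 to C1: C7-C6 breaks and C1-C7 forms. At the saddle point, C1, C6 and C7 form a three-membered ring, with C3 and N9 outside it. In the same step, C1-C6 rises to a double bond and C1-N9 drops to a single bond. The product `[H]/N=[C:7](\C)[C:1]([NH2:9])=[C:6]=[C:3]=C` has a chain of four cumulated carbons running from C1 through C6 and C3 to the methylene end, and C1 now bears an amino group and C7. Barriers from the minimum at the reactant end of the path, in electronic energy, in the gas phase, on geometries optimised at B3LYP-D3(BJ)/def2-SVP. This step's barrier is 34.5 kcal/mol at B3LYP/def2-SVP and 35.4 kcal/mol at B3LYP-D3(BJ)/def2-SVP: it moves by +0.9 kcal/mol. That move has a median of +0.2 kcal/mol in its class (137 steps computed alike) and runs from -0.4 kcal/mol to +0.6 kcal/mol in eight of ten: this step lies over the upper end of that span. The class's median move is small, +0.2 kcal/mol, so it is the allowance that counts; for a next step computed alike expect the barrier at B3LYP-D3(BJ)/def2-SVP within 0.6 kcal/mol of its barrier at B3LYP/def2-SVP plus the class's median: the sum lay that near in eight of ten or more of the steps counted. Left as it stands, this step's 34.5 kcal/mol at B3LYP/def2-SVP lies 0.9 kcal/mol from its barrier at B3LYP-D3(BJ)/def2-SVP; once the median is added the distance is 0.7 kcal/mol (the sum: 34.7 kcal/mol): outside the allowance. This step is itself among the 137 steps counted.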